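`COC(=O)[C:4](/[CH:7]=[N:2]/c1cccc([N+](=O)[O-])c1)=[N+:3]=[N-:1]`

Notes to self on this closure. C4 carries the ester group and the diazo unit, with N3 bonded to C4 and N1 at the open end. C7 bears one hydrogen, is bonded to C4 and is double-bonded to N2. N2 carries a benzene ring with a nitro group in the meta position. The whole reaction as drawn:

`COC(=O)[C:4](/[CH:7]=[N:2]/c1cccc([N+](=O)[O-])c1)=[N+:3]=[N-:1]>>COC(=O)[c:4]1[cH:7][n:2](-c2cccc([N+](=O)[O-])c2)[n:1][n:3]1`

As drawn, from left to right, this step is a ring closure of an alpha-diazoimine to a 1,2,3-triazole.

N2-N1 forms. The product ring has five atoms.

Now what one would expect from these structures alone. The forecaster reasoned that the lone pair of N2 would go to N1 as the ring closes. The ester group on C4 should make the open form somewhat stable. The forecaster argued that the nitro-bearing aryl group would lower the nucleophilicity of N2 toward N1 and raise the barrier slightly. The forecaster reasoned that the chain would need to turn about C7-C4 for its ends to meet. That turn should add a conformational cost to the closure barrier. For the energy of the whole step, the forecaster thought the diazo group a high-energy unit. Its conversion to the triazole ring should give that energy back. The lost ester conjugation should temper this only slightly.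

For the energies, unless something else is named, an energy here is an electronic energy at ωB97M-V/def2-TZVP on geometries from B3LYP-D3(BJ)/def2-SVP in the gas phase, and a barrier is counted from the reactant at its lowest located minimum. The calculation gives a barrier in electronic energy above the reactant at its lowest located minimum at ωB97M-V/def2-TZVP//B3LYP-D3(BJ)/def2-SVP in the gas phase that comes to 10.5 kcal/mol. The blind forecast of 16.0 kcal/mol for the barrier in electronic energy above the reactant at its lowest located minimum at ωB97M-V/def2-TZVP//B3LYP-D3(BJ)/def2-SVP in the gas phase lies 5.5 kcal/mol over the calculated value.

Where does the count start? The path also has a zero of its own at its reactant end. Counting there brings a barrier in electronic energy above the minimum at the reactant end of the path at ωB97M-V/def2-TZVP//B3LYP-D3(BJ)/def2-SVP in the gas phase that comes to 10.5 kcal/mol.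

Next, the level of theory on fixed structures. Keeping the structures of the saddle point and of the minima on both sides as B3LYP-D3(BJ)/def2-SVP gave them, the barrier in electronic energy above the reactant at its lowest located minimum in the gas phase is 7.9 kcal/mol at B3LYP-D3(BJ)/def2-SVP, 7.3 kcal/mol at B3LYP-D3(BJ)/6-31G(d), 11.3 kcal/mol at M06-2X/6-31G(d), 13.0 kcal/mol at M06-2X/def2-TZVP and 10.5 kcal/mol at ωB97M-V/def2-TZVP.

Now each one against the level of the geometry. Keeping the functional, in electronic energy in the gas phase, the change from B3LYP-D3(BJ)/def2-SVP to B3LYP-D3(BJ)/6-31G(d)//B3LYP-D3(BJ)/def2-SVP moves the barrier, counted from the reactant at its lowest located minimum, by 0.6 kcal/mol, which counts as about the same. Switching the functional, in electronic energy in the gas phase, the change from B3LYP-D3(BJ)/def2-SVP to M06-2X/6-31G(d)//B3LYP-D3(BJ)/def2-SVP raises the barrier, counted from the reactant at its lowest located minimum, by 3.4 kcal/mol. With the other basis set on that new functional, in electronic energy in the gas phase, the change from B3LYP-D3(BJ)/def2-SVP to M06-2X/def2-TZVP//B3LYP-D3(BJ)/def2-SVP raises the barrier, counted from the reactant at its lowest located minimum, by 5.1 kcal/mol.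

Two continuum solvents come last, each with two models. Going from the gas phase to a conductor-like polarizable continuum model of acetonitrile at B3LYP-D3(BJ)/def2-SVP, in electronic energy, moves the barrier, counted from the reactant at its lowest located minimum, by 0.2 kcal/mol, which counts as about the same, and going from the gas phase to the SMD (solvation model based on density) continuum model of acetonitrile at B3LYP-D3(BJ)/def2-SVP, in electronic energy, moves the barrier, counted from the reactant at its lowest located minimum, by 0.6 kcal/mol, which counts as about the same. The other solvent gets the same pair of models. Going from the gas phase to a conductor-like polarizable continuum model of toluene at B3LYP-D3(BJ)/def2-SVP, in electronic energy, moves the barrier, counted from the reactant at its lowest located minimum, by 0.1 kcal/mol, which counts as about the same, and going from the gas phase to the SMD (solvation model based on density) continuum model of toluene at B3LYP-D3(BJ)/def2-SVP, in electronic energy, moves the barrier, counted from the reactant at its lowest located minimum, by 0.6 kcal/mol, which counts as about the same.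

Last question: where does the step lead? The path ends with a reaction energy of -16.5 kcal/mol in electronic energy between the minima at the two ends of the path at ωB97M-V/def2-TZVP//B3LYP-D3(BJ)/def2-SVP in the gas phase. The geometry's own level gives a reaction energy of -12.0 kcal/mol in electronic energy between the minima at the two ends of the path at B3LYP-D3(BJ)/def2-SVP in the gas phase. The separated molecules come to a reaction energy of -16.4 kcal/mol in electronic energy between the separate, relaxed molecules of the two sides at ωB97M-V/def2-TZVP//B3LYP-D3(BJ)/def2-SVP in the gas phase. The blind forecast of -32.0 kcal/mol for the reaction energy in electronic energy between the separate, relaxed molecules of the two sides at ωB97M-V/def2-TZVP//B3LYP-D3(BJ)/def2-SVP in the gas phase lies 15.6 kcal/mol under the calculated value.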